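`CO[C@H:7]1[CH2:3][N:5](C)[C:1]1=O`

A methoxy group sits on C7, a methyl group on N5 and a carbonyl oxygen on C1 in `CO[C@H:7]1[CH2:3][N:5](C)[C:1]1=O>>CO[CH:7]=[CH2:3].C[N:5]=[C:1]=O`. As drawn, from left to right, this step is a [2+2] cycloreversion of a beta-lactam to an alkene and an isocyanate.

What is the reactant? Its ring has four atoms, C7, C3, N5 and C1, and N5 is bonded to the carbonyl carbon C1, an amide link. C7 is a stereocentre with one hydrogen; C3 is a methylene.

Which bonds change? The two ring bonds C7-C1 and C3-N5 break, and the ring opens into two molecules.

What is new in the products? C7-C3 rises to a double bond in `[CH2:3]=[CH:7]OC`, with C7 now an alkene carbon bearing the methoxy group and C3 a terminal methylene. N5-C1 rises to a double bond in `C[N:5]=[C:1]=O`, and C1 now bears two double bonds, to N5 and to oxygen.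

Geometries from B3LYP-D3(BJ)/def2-SVP; on them electronic energies in the gas phase, barriers from the reactant at its lowest located minimum. At B3LYP-D3(BJ)/def2-SVP this step's barrier is 57.8 kcal/mol, at B3LYP-D3(BJ)/def2-TZVP 53.7 kcal/mol: a move by -4.1 kcal/mol. Among the 43 steps of its class computed alike the median move is -4.8 kcal/mol; between -5.3 kcal/mol and -4.2 kcal/mol lie eight of ten: this step lies over the upper end of that span. Take the barrier at B3LYP-D3(BJ)/def2-SVP of a next step computed alike and add the median of its class; the barrier at B3LYP-D3(BJ)/def2-TZVP should lie within 0.6 kcal/mol of that: it held in eight of ten or more of these steps. This step itself: 57.8 kcal/mol at B3LYP-D3(BJ)/def2-SVP against 53.7 kcal/mol at B3LYP-D3(BJ)/def2-TZVP, 4.1 kcal/mol apart; with the median added 53.0 kcal/mol, 0.7 kcal/mol apart: outside the allowance. This step is itself among the 43 steps counted.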